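`C[N+:2](=[CH2:7])[N-:4]C(=O)C(F)(F)F.COC(=O)OC[C:5]#[CH:8]>>COC(=O)OC[C:5]1=[CH:8][N:4](C(=O)C(F)(F)F)[N:2](C)[CH2:7]1`

`C[N+:2](=[CH2:7])[N-:4]C(=O)C(F)(F)F.FC(F)(F)C[C:5]#[CH:8]>>C[N:2]1[CH2:7][C:5](CC(F)(F)F)=[CH:8][N:4]1C(=O)C(F)(F)F`

Each of the two reactions drawn here, read from left to right, is a 1,3-dipolar cycloaddition of an azomethine imine to an alkyne.

The methoxycarbonyloxy member and the trifluoromethyl member start from the same azomethine imine. Its N2 carries a methyl group and a formal positive charge, and it is double-bonded to the methylene carbon C7. Its N4 carries a formal negative charge and a trifluoroacetyl group. The partner in each member is a terminal alkyne, with a hydrogen on C8 and a methylene carbon on C5.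

The bond changes are the same in both members. Two bonds form: C7-C5 and N4-C8. No bond breaks. C7-N2 drops to a single bond, and the triple bond C5-C8 becomes a double bond.

The one changed group hangs on the methylene carbon attached to C5. In the methoxycarbonyloxy member it is the methoxycarbonyloxy group, joined through an oxygen atom; in the trifluoromethyl member it is the trifluoromethyl group, joined through its carbon. This group stands neither on an atom that gains a bond nor directly next to one: that methylene carbon lies between it and C5.

Each product holds a five-membered ring with two nitrogen atoms side by side. The ring runs from N2 to N4, C8, C5 and C7, and back to N2. The methyl group stays on N2, the trifluoroacetyl group on N4 and the side chain on C5, and C8 keeps its hydrogen.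

The kind of energy and the medium stay the same throughout: electronic energy, in the gas phase; two barriers that lie 1.0 kcal/mol or less apart count as too close to call; both levels use one set of geometries, optimised at B3LYP-D3(BJ)/def2-SVP; both members' barriers are counted from the separated molecules.

For the methoxycarbonyloxy member the barrier at B3LYP/def2-SVP is 12.4 kcal/mol, for the trifluoromethyl member it is 13.9 kcal/mol: the methoxycarbonyloxy member has the lower barrier, by 1.5 kcal/mol.

At B3LYP-D3(BJ)/def2-SVP one finds a barrier of 3.4 kcal/mol for the methoxycarbonyloxy member and of 5.6 kcal/mol for the trifluoromethyl member: the two lie 2.2 kcal/mol apart, and the methoxycarbonyloxy member has the lower barrier.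

The methoxycarbonyloxy member's barrier moves by -9.0 kcal/mol from B3LYP/def2-SVP to B3LYP-D3(BJ)/def2-SVP, the trifluoromethyl member's by -8.3 kcal/mol; taken as the trifluoromethyl member's barrier less the methoxycarbonyloxy member's, the gap is +1.5 kcal/mol at B3LYP/def2-SVP and +2.2 kcal/mol at B3LYP-D3(BJ)/def2-SVP, a move of 0.7 kcal/mol.

Over 150 counted pairs, made of 171 reactions of this class, barriers move by 8.2 kcal/mol in the median, gaps by 0.5 kcal/mol, each taken without its sign; in eight of ten pairs the gap moves by 1.1 kcal/mol at most; of the 103 pairs with a called gap at B3LYP/def2-SVP the order is the same at B3LYP-D3(BJ)/def2-SVP for 94, the other way round for 1 and too close to call for 8; the class's count takes in this pair too.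

When a further pair of the class is taken up, what the gap is at B3LYP/def2-SVP serves as the estimate at B3LYP-D3(BJ)/def2-SVP, and eight of ten stay within 1.1 kcal/mol of that; against a gap's 0.5 kcal/mol, a barrier's own median move is 8.2 kcal/mol: twice as much or more; none of these numbers says how accurate either level is.

The gap of this pair moves by 0.7 kcal/mol, which lies within the 1.1 kcal/mol that covers eight cases of ten; the pair's order holds: the methoxycarbonyloxy member has the lower barrier at B3LYP/def2-SVP and at B3LYP-D3(BJ)/def2-SVP.

How often such an estimate holds was counted on some computed cases of the class; for further cases it may hold less often.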